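The question: how high is the barrier of the reaction below, what is its reaction energy, and how large is the shift in the barrier from one level of theory to another?

The reaction as drawn is `C[C:7](Cl)=[C:4]=O.BrC=[C:1]=[O:6]>>C[C@:7]1(Cl)[C:4](=O)[O:6]/[C:1]1=C\Br`. On the left, C7 carries a methyl group and a chlorine atom and is double-bonded to C4, which carries its own oxygen. In the other molecule, C1 stands between O6 and a carbon that bears a bromine atom and a hydrogen. On the right, C7 is joined to C1 and C4 to O6, so a four-membered ring closes through C7, C4, O6 and C1. C4 keeps its carbonyl oxygen, and C1 keeps a double bond to the bromine-bearing carbon outside the ring. Two new bonds are needed, C7-C1 and C4-O6. C7-C4 drops to a single bond, and C1-O6 drops to a single bond as well.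

As drawn, from left to right, this step is a [2+2] cycloaddition of two ketenes to a 4-alkylidene beta-lactone (the diketene type).

The saddle point and the minima on both sides were optimised at B3LYP-D3(BJ)/def2-SVP, and every other level here is a single point on those geometries. How high is the saddle point, and what separates the two sides? Barriers are counted from the separated molecules; unless something else is named they are given in electronic energy, in the gas phase, at B3LYP-D3(BJ)/def2-SVP. For the climb to the saddle point, the calculation finds a barrier in electronic energy above the separated molecules at B3LYP-D3(BJ)/def2-SVP in the gas phase that comes to 9.8 kcal/mol. Between the two sides stands a reaction energy of -37.1 kcal/mol in electronic energy between the separate, relaxed molecules of the two sides at B3LYP-D3(BJ)/def2-SVP in the gas phase.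

What comes out on the same geometries when the dispersion term is left out of the energy? The step then carries a barrier in electronic energy above the separated molecules at B3LYP/def2-SVP//B3LYP-D3(BJ)/def2-SVP in the gas phase that comes to 16.2 kcal/mol. Its two sides come with a reaction energy of -32.2 kcal/mol in electronic energy between the separate, relaxed molecules of the two sides at B3LYP/def2-SVP//B3LYP-D3(BJ)/def2-SVP in the gas phase. At B3LYP-D3(BJ)/def2-SVP, in electronic energy, the D3(BJ) dispersion term lowers the barrier, counted from the separated molecules, by 6.3 kcal/mol.

The next single point restores the dispersion term and changes the basis set. What does the step carry now? The calculation arrives at a barrier in electronic energy above the separated molecules at B3LYP-D3(BJ)/6-31G(d)//B3LYP-D3(BJ)/def2-SVP in the gas phase that comes to 9.4 kcal/mol. For the two sides it has a reaction energy of -38.7 kcal/mol in electronic energy between the separate, relaxed molecules of the two sides at B3LYP-D3(BJ)/6-31G(d)//B3LYP-D3(BJ)/def2-SVP in the gas phase. In electronic energy in the gas phase, the change from B3LYP-D3(BJ)/def2-SVP to B3LYP-D3(BJ)/6-31G(d)//B3LYP-D3(BJ)/def2-SVP moves the barrier, counted from the separated molecules, by 0.5 kcal/mol, which counts as about the same.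

The last single point keeps that basis set and replaces the density functional. What does this give for the same saddle point and the same minima? The step now shows a barrier in electronic energy above the separated molecules at M06-2X/6-31G(d)//B3LYP-D3(BJ)/def2-SVP in the gas phase that comes to 11.7 kcal/mol. Its two sides come with a reaction energy of -42.3 kcal/mol in electronic energy between the separate, relaxed molecules of the two sides at M06-2X/6-31G(d)//B3LYP-D3(BJ)/def2-SVP in the gas phase. In electronic energy in the gas phase, the change from B3LYP-D3(BJ)/def2-SVP to M06-2X/6-31G(d)//B3LYP-D3(BJ)/def2-SVP raises the barrier, counted from the separated molecules, by 1.9 kcal/mol.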